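Notes to self on a methoxy shift that opens a cyclopropane. The forecaster could see the two drawn structures, the list of bonds that change and what was being asked. It could see no length, no bond order and no energy.

What the drawings give: the reactant is `C[O:1][CH2:4][C@@H:6]1[C@H](O)[CH2:3]1` and the product is `C[O:1][CH2:3][C@@H](O)[CH:6]=[CH2:4]`. In the reactant C6 and C3 are two of the three ring carbons, the third ring carbon bears the hydroxyl group, and C4 is the methylene group that hangs on C6 and bears the methoxy oxygen O1. O1-C3 forms. C6-C3 breaks, so the three-membered ring is gone in the product. O1-C4 breaks. C4-C6 rises to a double bond. The reacting atoms O1, C4, C6 and C3 make a ring of four atoms at the saddle point.

Now the forecast. The forecaster pictured an ionic transition state, with positive charge spread over the three carbons and the oxygen bridging toward its new carbon. It reasoned that the hydroxyl group would help that charge only a little. It argued that no solvent would be there to steady the charge separation, and that two sigma bonds would be partly broken in the same transition state, so the barrier should lie above the usual range of neutral rearrangements. For the ring bond the forecaster expected a stretch beyond the reactant length but no complete break. The new bond to oxygen was expected to be long, since the forecaster thought that oxygen bridges weakly in a migration of this kind. The forecaster judged that the transition state would be central.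

The data set of Grambow, Pattanaik and Green reports no path followed down from this saddle point; it checked that the motion of the imaginary mode fits the bonds that change. The saddle point and the energies at ωB97X-D3/def2-TZVP are the set's: electronic energies with zero-point energy in the gas phase, each side as the set optimised it. Ours, at B3LYP-D3(BJ)/def2-SVP on the set's geometries, are the bond orders (Wiberg, IAO basis), the IAO charges and any energy named at that level.

Geometry next. The calculation gives 1.99 Å for O1-C3 and 2.28 Å for C6-C3 and 1.52 Å for O1-C4 at the transition state. For reference, the ring bond has C6-C3 measuring 1.51 Å in the reactant, and the new ether bond has O1-C3 measuring 1.41 Å in the product. On the shares of change: O1-C3 has made 39% of its change in bond order at the transition state, and C6-C3 has made 61% of its change in bond order. The old ether bond is the third one to look at: O1-C4 has made 19% of its change in bond order. As an average, the three forming and breaking bonds have made 40% of their change in bond order on average. The mode at the saddle point has a single imaginary frequency of 500i cm-1.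

Charges, to set beside the ionic idea: the calculation puts -0.16 e on C6 in the reactant and -0.41 e on C6 at the transition state. For the carbon that takes up the oxygen it gives -0.31 e on C3 in the reactant and -0.10 e on C3 at the transition state. The guess of positive charge spread over the three carbons does not hold for C6, which becomes more negative.

Energies. The calculation gives a barrier above the reactant that comes to 75.8 kcal/mol. Between the two sides it gives a reaction energy that comes to -5.4 kcal/mol. The way back has a reverse barrier of 81.2 kcal/mol above the product.

Verdicts, item by item. On the new bond to oxygen: the blind forecast of 2.10 Å for O1-C3 at the transition state is 0.11 Å longer than the calculated value and counts as a hit. On the ring bond: the forecast of 2.05 Å for C6-C3 is 0.23 Å shorter than the calculated value. On the position of the saddle point: the blind forecast that the transition state would be central does not hold: the transition state is early. On the height: the blind forecast of 55.0 kcal/mol for the barrier lies 20.8 kcal/mol under the calculated value.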